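Which groups sit on the atoms that will react? The azide `C[N:8]=[N+:5]=[N-:9]` has a methyl group on N8, while N9 at the other end carries no substituent and N5 stands between them. The alkene `CC(C)/[CH:1]=[CH:2]\C` has two alkyl groups on its double bond: a branched isopropyl group on C1 and a methyl group on C2. Each of these two carbons also keeps one hydrogen. The two ends of the azide differ, and so do the two ends of the alkene.

What has to happen to these atoms? The ends of the azide must bond to the two alkene carbons, and two bonds form. Only two pairings exist. Path 2 runs as `C[N:8]=[N+:5]=[N-:9].CC(C)/[CH:1]=[CH:2]\C>>CC(C)[C@@H:1]1[N:8](C)[N:5]=[N:9][C@@H:2]1C`. It joins N8 to C1 and N9 to C2, and in `CC(C)[C@H]1[C@@H](C)N=NN1C` the methyl-bearing nitrogen stands beside the isopropyl-bearing carbon. Path 1 runs as `C[N:8]=[N+:5]=[N-:9].CC(C)/[CH:1]=[CH:2]\C>>CC(C)[C@H:1]1[N:9]=[N:5][N:8](C)[C@H:2]1C`. It joins N8 to C2 and N9 to C1, and in `CC(C)[C@H:1]1[N:9]=[N:5][N:8](C)[C@H:2]1C` the methyl-bearing nitrogen stands beside the carbon with the methyl group. Either pairing closes a ring of five atoms. In each drawn product C1-C2 drops to a single bond and N8-N5 drops to a single bond.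

What could tell the two pairings apart before any energy is known? The forecaster reasoned that neither alkyl group would polarise the double bond strongly. It reasoned that the choice would then fall mainly to the size of the groups that meet. Path 2 would set the methyl group on N8 close to the branched group on C1, and path 1 would avoid that meeting. The forecaster expected that path 1 would have the lower barrier.

For the energies that come now, unless the sentence names something else, read every energy as electronic energy at ωB97M-V/def2-TZVP on geometries from B3LYP-D3(BJ)/def2-SVP in the gas phase and every barrier as measured from the separated molecules. The blind forecast that path 1 would have the lower barrier does not hold: the barrier in electronic energy above the separated molecules at ωB97M-V/def2-TZVP//B3LYP-D3(BJ)/def2-SVP in the gas phase on path 2, 20.9 kcal/mol, and that on path 1, 21.2 kcal/mol, are about the same.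

How wide is the gap between those two barriers? The barrier in electronic energy above the separated molecules at ωB97M-V/def2-TZVP//B3LYP-D3(BJ)/def2-SVP in the gas phase of path 1 and that of path 2 lie 0.3 kcal/mol apart, which counts as about the same. Can one of the two paths be named from these barriers? Path 2 and path 1 lie too close to name a winner.

What do the two saddle points look like, then? On each path the reacting atoms form a ring of five atoms at the transition state. To ask how far each new bond has come, a measure has to be fixed, and here bond orders are Wiberg bond orders in the IAO basis, at B3LYP-D3(BJ)/def2-SVP. For the pairing that joins N8 to C1, N8-C1 stands at 33% of its change in bond order at the transition state of path 2, and N9-C2 stands at 38% of its change in bond order. For the pairing that joins N8 to C2, N8-C2 stands at 32% of its change in bond order at the transition state of path 1, and N9-C1 stands at 37% of its change in bond order. Set side by side, the two paths are about the same in the mean share of their change in bond order that the two forming bonds have made and the synchronicity, all at the transition state. And where on the way from the reactants do these structures stand? The transition state is early in both paths.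

A sceptic will also ask what the barriers look like at the level that supplied the geometries. The barrier in electronic energy above the separated molecules at B3LYP-D3(BJ)/def2-SVP in the gas phase on path 2, 15.0 kcal/mol, and that on path 1, 14.9 kcal/mol, are about the same.

One question remains: where do the two closed rings lie against the separate molecules they came from? The reaction energy in electronic energy between the separate, relaxed molecules of the two sides at ωB97M-V/def2-TZVP//B3LYP-D3(BJ)/def2-SVP in the gas phase on path 1, -33.0 kcal/mol, is lower than that on path 2, -30.7 kcal/mol.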